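Look first at what sits on the reacting atoms. In `CC(C)/[CH:4]=[S+:9]/[O-:3]` you have a chain of three atoms: C4, S9 and O3. C4 carries an isopropyl group and one hydrogen and is double-bonded to S9. S9 is drawn with a formal positive charge and O3 with a formal negative one. The other molecule is the alkene `C/[CH:6]=[CH:8]\C(F)(F)F`. C6 carries a methyl group, C8 carries a trifluoromethyl group, and each also carries one hydrogen. The two groups are drawn cis across the double bond.

What can these two molecules do together? Each end of the chain, C4 and O3, bonds to one alkene carbon, and a ring of five atoms closes: C4, S9, O3 and both alkene carbons. How many ways can that go? There are two orientations. One way, C4-C8 forms and O3-C6 forms, with the methyl-bearing carbon at oxygen, as in `CC(C)/[CH:4]=[S+:9]/[O-:3].C/[CH:6]=[CH:8]\C(F)(F)F>>CC(C)[C@H:4]1[S:9][O:3][C@@H:6](C)[C@H:8]1C(F)(F)F`. The other way, C4-C6 forms and O3-C8 forms, with the methyl-bearing carbon at carbon, as in `CC(C)/[CH:4]=[S+:9]/[O-:3].C/[CH:6]=[CH:8]\C(F)(F)F>>CC(C)[C@H:4]1[S:9][O:3][C@@H:8](C(F)(F)F)[C@H:6]1C`. In either orientation C4-S9 drops to a single bond, and the double bond between C6 and C8 drops to a single bond too. Each orientation then comes in two shapes, endo and exo. That makes four paths from the same starting molecules.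

How would you rank the four from the drawings alone? A blind forecaster reasoned that C4 would be the nucleophilic end of the chain and O3 the less nucleophilic one, probably mistakenly, since in a sulfine like this the nucleophilic end is usually the oxygen. It argued that the trifluoromethyl group should pull electron density from C8 and leave C6 as the carbon most receptive to C4. The forecaster expected that the matched pairing would be C4 with C6 and O3 with C8. It thought that this orientation should also keep the isopropyl group and the trifluoromethyl group apart. It judged that the choice of orientation should be the larger effect. Within each orientation, exo was expected to lie below endo. The forecaster reasoned that the endo approach would bring the methyl and trifluoromethyl groups close to the isopropyl group and the sulfur. The forecaster thought that the exo approach would relieve this.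

Now the energies. What follows is electronic energy at ωB97M-V/def2-TZVP on geometries from B3LYP-D3(BJ)/def2-SVP in the gas phase wherever nothing else is named, with each barrier counted from the separated molecules. The blind forecast that the barriers would rise in the order the exo methyl-bearing carbon at carbon path, the endo methyl-bearing carbon at carbon path, the exo methyl-bearing carbon at oxygen path and the endo methyl-bearing carbon at oxygen path does not hold: in rising order of the barrier in electronic energy above the separated molecules at ωB97M-V/def2-TZVP//B3LYP-D3(BJ)/def2-SVP in the gas phase: the exo methyl-bearing carbon at oxygen path, 17.4 kcal/mol, and the endo methyl-bearing carbon at oxygen path, 17.7 kcal/mol, about the same; the endo methyl-bearing carbon at carbon path, 21.3 kcal/mol, and the exo methyl-bearing carbon at carbon path, 21.8 kcal/mol, about the same.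

Start with the pair of oxygen paths: the barrier in electronic energy above the separated molecules at ωB97M-V/def2-TZVP//B3LYP-D3(BJ)/def2-SVP in the gas phase of the exo methyl-bearing carbon at oxygen path and that of the endo methyl-bearing carbon at oxygen path lie 0.3 kcal/mol apart, which counts as about the same. Can you make a call between them? The exo methyl-bearing carbon at oxygen path and the endo methyl-bearing carbon at oxygen path lie too close to name a winner. Now cross from one orientation to the other: the barrier in electronic energy above the separated molecules at ωB97M-V/def2-TZVP//B3LYP-D3(BJ)/def2-SVP in the gas phase of the exo methyl-bearing carbon at oxygen path lies 3.9 kcal/mol below that of the endo methyl-bearing carbon at carbon path. Staying with exo, the barrier in electronic energy above the separated molecules at ωB97M-V/def2-TZVP//B3LYP-D3(BJ)/def2-SVP in the gas phase of the exo methyl-bearing carbon at carbon path lies 4.4 kcal/mol above that of the exo methyl-bearing carbon at oxygen path. The series as a whole spans a range of 4.4 kcal/mol between the lowest and the highest value of the barrier in electronic energy above the separated molecules at ωB97M-V/def2-TZVP//B3LYP-D3(BJ)/def2-SVP in the gas phase in the series.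

What do the transition states look like? The charges are IAO charges and the bond orders are of Wiberg's kind, in the IAO basis, at B3LYP-D3(BJ)/def2-SVP. The transition state is early in all four paths. Begin with the two oxygen paths. C4-C8 stands at 36% of its change in bond order at the transition state of the endo methyl-bearing carbon at oxygen path, and O3-C6 stands at 38% of its change in bond order. At the transition state of the endo methyl-bearing carbon at oxygen path, O3-C6 and C4-C8 are about equally far along. Then C4-C8 stands at 35% of its change in bond order at the transition state of the exo methyl-bearing carbon at oxygen path, and O3-C6 stands at 36% of its change in bond order. At the transition state of the exo methyl-bearing carbon at oxygen path, O3-C6 and C4-C8 are about equally far along. Turn to the carbon paths. C4-C6 stands at 40% of its change in bond order at the transition state of the endo methyl-bearing carbon at carbon path, and O3-C8 stands at 33% of its change in bond order. Then C4-C6 stands at 40% of its change in bond order at the transition state of the exo methyl-bearing carbon at carbon path, and O3-C8 stands at 33% of its change in bond order.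

And the charges on the two alkene carbons? You find a charge of -0.27 e on C8 at the transition state of the endo methyl-bearing carbon at oxygen path and a charge of 0.00 e on C6. Beside them stand a charge of -0.27 e on C8 at the transition state of the exo methyl-bearing carbon at oxygen path and a charge of 0.00 e on C6. In the other orientation you find a charge of -0.14 e on C6 at the transition state of the endo methyl-bearing carbon at carbon path and a charge of -0.12 e on C8. Beside those stand a charge of -0.14 e on C6 at the transition state of the exo methyl-bearing carbon at carbon path and a charge of -0.12 e on C8.

Finally, what about the two sides of the reaction, once the rings have closed? In rising order of the reaction energy in electronic energy between the separate, relaxed molecules of the two sides at ωB97M-V/def2-TZVP//B3LYP-D3(BJ)/def2-SVP in the gas phase: the exo methyl-bearing carbon at oxygen path, -38.2 kcal/mol; the endo methyl-bearing carbon at oxygen path, -35.1 kcal/mol, and the exo methyl-bearing carbon at carbon path, -34.3 kcal/mol, and the endo methyl-bearing carbon at carbon path, -34.2 kcal/mol, about the same.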